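Two bonds have to change outright in `CCC(=O)/[CH:8]=[CH:6]/[CH2:2][O:9][C:7](N(C)C)=[CH2:4]>>CCC(=O)[C@H:8]([CH2:4][C:7](N(C)C)=[O:9])[CH:6]=[CH2:2]`: C4-C8 forms and O9-C2 breaks. The step drawn here, read from left to right, is a Claisen-type [3,3]-sigmatropic rearrangement of an allyl vinyl or allyl aryl ether, sulfide or amine.

What happens to the bonds around those two? In the reactant, O9 links C2 to C7, and C7 carries the dimethylamino group and the double bond to C4. C2 is joined to C6, and C6 is doubly bonded to C8, which bears the ketone carbonyl group. On the way to the product, C7-O9 rises to a double bond and C4-C7 drops to a single bond. At the other end of the chain, C2-C6 rises to a double bond and C6-C8 drops to a single bond.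

Where do the structures for the energies come from? The saddle point and the minima on both sides were optimised at B3LYP-D3(BJ)/def2-SVP in the gas phase, and at the saddle point the reacting atoms form a ring of six atoms in a boat shape. Every other level is a single point on those structures.

How high is the barrier at the level of the optimisation? What follows is electronic energy at B3LYP-D3(BJ)/def2-SVP in the gas phase, with each barrier counted from the reactant at its lowest located minimum, wherever nothing else is named. In the calculation, the step has a barrier of 18.8 kcal/mol in electronic energy above the reactant at its lowest located minimum at B3LYP-D3(BJ)/def2-SVP in the gas phase.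

What do the single points give for the same saddle point? The first stays on the basis set of the optimisation, where the step has a barrier of 24.4 kcal/mol in electronic energy above the reactant at its lowest located minimum at B3LYP/def2-SVP//B3LYP-D3(BJ)/def2-SVP in the gas phase. Another basis set comes next, and with it the calculation finds a barrier of 18.2 kcal/mol in electronic energy above the reactant at its lowest located minimum at B3LYP-D3(BJ)/def2-TZVP//B3LYP-D3(BJ)/def2-SVP in the gas phase. The last single point has another name in both parts of its level, and there the step has a barrier of 24.7 kcal/mol in electronic energy above the reactant at its lowest located minimum at ωB97X-D/6-311+G(d,p)//B3LYP-D3(BJ)/def2-SVP in the gas phase.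

What about the product end of the path? The level of the optimisation yields a reaction energy that comes to -33.8 kcal/mol in electronic energy between the reactant and the product, each at its lowest located minimum at B3LYP-D3(BJ)/def2-SVP in the gas phase. The first single point yields a reaction energy that comes to -31.8 kcal/mol in electronic energy between the reactant and the product, each at its lowest located minimum at B3LYP/def2-SVP//B3LYP-D3(BJ)/def2-SVP in the gas phase. The second brings a reaction energy that comes to -33.4 kcal/mol in electronic energy between the reactant and the product, each at its lowest located minimum at B3LYP-D3(BJ)/def2-TZVP//B3LYP-D3(BJ)/def2-SVP in the gas phase. The third brings a reaction energy that comes to -36.6 kcal/mol in electronic energy between the reactant and the product, each at its lowest located minimum at ωB97X-D/6-311+G(d,p)//B3LYP-D3(BJ)/def2-SVP in the gas phase.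

How far does each single-point barrier stand from the barrier at the level of the optimisation? For the first single point, from B3LYP-D3(BJ)/def2-SVP to B3LYP/def2-SVP//B3LYP-D3(BJ)/def2-SVP the barrier, counted from the reactant at its lowest located minimum, rises by 5.6 kcal/mol; both barriers are in electronic energy in the gas phase. For the second, from B3LYP-D3(BJ)/def2-SVP to B3LYP-D3(BJ)/def2-TZVP//B3LYP-D3(BJ)/def2-SVP the barrier, counted from the reactant at its lowest located minimum, moves by 0.6 kcal/mol: the two values count as about the same; both barriers are in electronic energy in the gas phase. For the third, from B3LYP-D3(BJ)/def2-SVP to ωB97X-D/6-311+G(d,p)//B3LYP-D3(BJ)/def2-SVP the barrier, counted from the reactant at its lowest located minimum, rises by 5.9 kcal/mol; both barriers are in electronic energy in the gas phase.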